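In `COC/[C:2]([CH:9]=[CH2:1])=[CH:6]/[C:5](C)=[C:3]=O>>COC[C:2]1=[CH:9][CH2:1][C:3](=O)[C:5](C)=[CH:6]1`, the bond to make is C3-C1, and the set of bonds to break is empty.

As drawn, from left to right, this step is a six-electron ring closure of a dienylketene to a cyclohexa-2,4-dienone.

The reactant is an open chain of carbons ending in a ketene: C3 carries the oxygen and is double-bonded to C5, and C5 carries a methyl group. C5 is singly bonded to C6, which has one hydrogen and a double bond to C2. C2 carries a methoxymethyl group and a vinyl group made up of C9 and C1, with C1 as its methylene end. As drawn, C9 and C5 stand on the same side of the C6-C2 double bond.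

The product is a ketone with one ring of six carbons. C1 is a ring methylene between C9 and C3, and C3 is the carbonyl carbon. C3-C5 drops to a single bond, C5-C6 rises to a double bond, C6-C2 drops to a single bond, C2-C9 rises to a double bond, and C9-C1 drops to a single bond.

Both levels are run on one set of geometries, from B3LYP-D3(BJ)/def2-SVP; each reaction energy is taken between the reactant and the product, each at its lowest located minimum; the energies are electronic, in the gas phase.

At B3LYP-D3(BJ)/def2-SVP this step's reaction energy is -30.4 kcal/mol; at B3LYP-D3(BJ)/def2-TZVP it is -27.3 kcal/mol: the reaction energy shifts by +3.1 kcal/mol.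

In this class, with 127 steps counted, shifts run from +2.5 kcal/mol to +4.2 kcal/mol in eight cases of ten, with a median of +3.3 kcal/mol; this step is among those counted and lies inside that span.

For a further step in this class, the class's rule gives its reaction energy at B3LYP-D3(BJ)/def2-TZVP as the one at B3LYP-D3(BJ)/def2-SVP plus 3.3 kcal/mol, allowing 0.9 kcal/mol, that span's farthest reach from its median; it is the shift's spread that the margin measures: how near either level comes to the true value is another matter.

On this step: -30.4 kcal/mol plus 3.3 kcal/mol gives -27.1 kcal/mol, where B3LYP-D3(BJ)/def2-TZVP gives -27.3 kcal/mol; 0.2 kcal/mol apart, inside the margin.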